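The forecaster thought first of a single act of ring closure, in which an azide and a terminal alkyne would join at both ends at once. The structures as drawn are `N#CCN=[N+]=[N-]` and `C#C[Si](C)(C)C`, and the product is `C[Si](C)(C)c1cnnn1CC#N`, a five-membered ring holding three nitrogen atoms and two carbon atoms. Read with labels, `N#CC[N:4]=[N+:9]=[N-:2].C[Si](C)(C)[C:6]#[CH:1]>>C[Si](C)(C)[c:6]1[n:4](CC#N)[n:9][n:2][cH:1]1`, the change is plain: N4-C6 forms and N2-C1 forms. N4 carries the cyanomethyl group, C6 carries the trimethylsilyl group, N2 is the terminal nitrogen and C1 is the alkyne carbon that bears hydrogen.

The forecaster reasoned that the cyanomethyl group would draw electron density out of the azide and would leave the terminal nitrogen as its electrophilic end. It reasoned that the silyl group would release some density into the alkyne, so that the hydrogen-bearing carbon should be the exposed and nucleophilic one, but it was probably mistaken about the nucleophilic end, which in a silyl alkyne is usually the carbon that bears silicon. The forecaster concluded that the bond between the terminal nitrogen and the hydrogen-bearing carbon should be the tighter of the pair at the saddle point. The other contact was expected to stay longer, since the forecaster pictured the two substituents meeting on that side. For the barrier, the forecaster argued that the azide would have to bend and the alkyne would have to deform before overlap could set in. It thought that the electronic pairing of the partners would give part of that cost back, while the silyl group was expected to add to it. The forecaster judged that both new bonds would still be long against ring bonds and that the azide would be only partly bent, so the saddle point was guessed to be early.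

For the names used from here on, partner A is `N#CC[N:4]=[N+:9]=[N-:2]`, which bears N2, N4 and N9, and partner B is `[CH:1]#[C:6][Si](C)(C)C`, which bears C1 and C6. The optimised saddle point carries a single imaginary frequency of 394i cm-1, and the path has a single stage. On the substituted side the geometry shows an N4-C6 distance of 2.34 Å at the transition state. For this contact, the forecast of 2.35 Å for N4-C6 came out 0.01 Å too long, which counts as a hit. At the unsubstituted end the structure has an N2-C1 distance of 2.01 Å. The forecast of 2.15 Å for N2-C1 came out 0.14 Å too long, which counts as a hit. The ring at the end of the path shows an N4-C6 distance of 1.37 Å at the product end of the path and an N2-C1 distance of 1.36 Å.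

How far the electrons have moved is a separate question, and a convention is needed for it: by bond order is meant the Wiberg bond order in the IAO basis, by charge the IAO charge, at B3LYP-D3(BJ)/def2-SVP. In these terms N4-C6 has covered 19% of the way to its product bond order at the transition state, and N2-C1 has covered 28% of the way to its product bond order. Over both bonds, on average the two forming bonds stand at 24% of their change in bond order. As to the place of the saddle point on the path, the blind forecast that the transition state would be early holds: the saddle point is early. Between the two molecules, partner A has taken up 0.09 e of charge at the transition state.

The energies come next, and their convention reads as follows: barriers are counted from the complex of the two partners; unless something else is named they are given in electronic energy, in the gas phase, at ωB97M-V/def2-TZVP//B3LYP-D3(BJ)/def2-SVP. The cost of bending each molecule into its saddle-point shape is a quantity of its own, and the electronic distortion energy of partner B at B3LYP-D3(BJ)/def2-SVP in the gas phase, 6.7 kcal/mol, is smaller than that of partner A, 19.6 kcal/mol. What the two bent molecules then do to each other appears as an electronic interaction energy of -15.8 kcal/mol between the two distorted partners at the transition state at B3LYP-D3(BJ)/def2-SVP in the gas phase. The ring closure itself ends with a reaction energy of -65.9 kcal/mol in electronic energy between the minima at the two ends of the path at ωB97M-V/def2-TZVP//B3LYP-D3(BJ)/def2-SVP in the gas phase. The height of the saddle point depends on the functional and basis chosen: on the geometries optimised at B3LYP-D3(BJ)/def2-SVP, the saddle point's and those of the minima on both sides, the barrier in electronic energy above the complex of the two partners in the gas phase comes to 16.2 kcal/mol at B3LYP-D3(BJ)/def2-SVP, 14.5 kcal/mol at B3LYP-D3(BJ)/6-31G(d), 22.3 kcal/mol at M06-2X/6-311+G(d,p), 24.0 kcal/mol at M06-2X/def2-TZVP and 21.7 kcal/mol at ωB97M-V/def2-TZVP. Against the last of these values, the blind forecast of 24.0 kcal/mol for the barrier in electronic energy above the complex of the two partners at ωB97M-V/def2-TZVP//B3LYP-D3(BJ)/def2-SVP in the gas phase came out 2.3 kcal/mol too high.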